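You asked how the ethoxyphenyl ring gets around on its triazole, and the answer starts with the drawing: `COc1c[c:9](-[n:8]2nc[n:3][c:2]2-[c:1]2[c:7]([O:6][CH2:4]C)[cH:5]cc[cH:10]2)cc(OC)c1OC`. Begin at the far end, on the benzene ring that carries the methoxy groups. Its carbon C9 is bonded to N8 of a triazole ring. Step along that ring from N8 to the carbon C2, which also bonds to N3. From C2, the bond C1-C2 leads out to the second benzene ring, and this bond is the moving part. No bond forms or breaks: this is a rotation about the bond between two aromatic rings, through the flat form. On that second ring, O6 links the ethoxy group to C7, with C4 as the carbon bonded to O6. Around C1-C2, C7 bears an ether oxygen, C10 bears a hydrogen, N8 bears an aryl ring and N3 is bare. Both geometries and energies come from a neural network potential named OrbMol v2. Now let us put the open points as questions. Which atoms face each other on the way through? How far do the rings swing? Which atoms come together at the top of the path? Does anything else move with the axis? What does the passage cost, and how do the two ends compare?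

Take the facing atoms first. At the saddle point C7 faces N3 and C10 faces N8. The passage with C7 facing N8 was not computed. Next comes the swing of the rings. The angle between the two ring planes moves from about 80° through 0° at the transition state to about 70°. The torsion angle C7-C1-C2-N8 is 180° in the transition state. Now look at the two edges of the axis. Where C7 passes N3, O6···N3 closes to 2.63 Å at the saddle point. Where C10 passes N8, H10···C9 closes to 2.25 Å in the transition structure. The angle C7-C1-C2 is 120° before the turn, 121° in the transition structure and 120° after the turn. Two neighbouring bonds join the motion. O6-C7 turns as well on the way. N8-C9 turns as well on the way. The potential was built to copy ωB97M-V/def2-TZVPD. That covers the shape at all three points, and the energies come next. Gas-phase electronic energy is meant, measured from the starting form, unless said otherwise. The passage takes a climb of 8.2 kcal/mol in electronic energy to the saddle point and carries a free energy barrier of 8.9 kcal/mol at 298 K (low modes after Grimme). The path was followed from a single initial conformer. Finally, compare the two ends. End minus start comes to 0.4 kcal/mol in electronic energy, and the two count as level. The free energy of the step at 298 K comes to -0.7 kcal/mol.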